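The diene `[CH2:4]=[CH:9]/[CH:7]=[CH:8]\C` carries a methyl group on C8, one end of its four-carbon chain C8, C7, C9, C4, while the other end, C4, is an unsubstituted methylene. Its partner `[CH2:2]=[CH2:1]` bears only hydrogen on C1 and C2. In the product `C[C@@H:8]1[CH:7]=[CH:9][CH2:4][CH2:2][CH2:1]1` the ring has six members and the methyl group stands on the stereocentre C8. Reading reactants against product, C4-C2 forms and C8-C1 forms. C4-C9, C7-C8 and C2-C1 each drop to a single bond. C9-C7 rises to a double bond. The reacting atoms form a ring of six atoms at the transition state.

From the structures one would expect both new bonds to close in a single event. The forecaster reasoned that the cis double bond would turn the methyl group inward toward C4 once the diene curls up for ring closure. It reasoned that this would cost energy in the reactive form of the diene, and that it would hamper the approach of the alkene at C8. The forecaster thought that neither partner offers an electronic push, so the barrier should come from the bending of both molecules plus the inward methyl group. It therefore expected a climb somewhat above that of the unsubstituted parent reaction. For the reaction energy, the forecaster argued that trading two pi bonds for two sigma bonds should release much energy, and that lost conjugation would take some of it back. The forecaster assumed that the cis diene starts out slightly destabilised, so the release should be a little greater than in the parent case.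

Before any energy the convention is fixed: barriers are counted from the separated molecules; unless something else is named they are given in electronic energy, in the gas phase, at ωB97M-V/def2-TZVP//B3LYP-D3(BJ)/def2-SVP. For this saddle point the calculation finds a 27.6 kcal/mol barrier in electronic energy above the separated molecules at ωB97M-V/def2-TZVP//B3LYP-D3(BJ)/def2-SVP in the gas phase. On the height of the climb, the blind forecast of 28.0 kcal/mol for the barrier in electronic energy above the separated molecules at ωB97M-V/def2-TZVP//B3LYP-D3(BJ)/def2-SVP in the gas phase was 0.4 kcal/mol too high, which counts as a hit. The product side lies at a reaction energy of -47.3 kcal/mol in electronic energy between the separate, relaxed molecules of the two sides at ωB97M-V/def2-TZVP//B3LYP-D3(BJ)/def2-SVP in the gas phase. The blind forecast of -43.0 kcal/mol for the reaction energy in electronic energy between the separate, relaxed molecules of the two sides at ωB97M-V/def2-TZVP//B3LYP-D3(BJ)/def2-SVP in the gas phase was 4.3 kcal/mol too high.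

The same saddle point carries other numbers when only the level is changed. On unchanged geometries, the barrier in electronic energy above the separated molecules in the gas phase, always with the saddle point and the minima on both sides as optimised at B3LYP-D3(BJ)/def2-SVP, comes to 21.6 kcal/mol at B3LYP-D3(BJ)/def2-SVP, 26.4 kcal/mol at M06-2X/def2-TZVP, 20.0 kcal/mol at PBE0-D3(BJ)/def2-SVP, 28.2 kcal/mol at ωB97X-D/def2-TZVP and 27.6 kcal/mol at ωB97M-V/def2-TZVP. Against the level of the geometry itself, going from B3LYP-D3(BJ)/def2-SVP to PBE0-D3(BJ)/def2-SVP//B3LYP-D3(BJ)/def2-SVP, in electronic energy in the gas phase, lowers the barrier, counted from the separated molecules, by 1.6 kcal/mol. In the other direction, going from B3LYP-D3(BJ)/def2-SVP to M06-2X/def2-TZVP//B3LYP-D3(BJ)/def2-SVP, in electronic energy in the gas phase, raises the barrier, counted from the separated molecules, by 4.7 kcal/mol. Likewise, going from B3LYP-D3(BJ)/def2-SVP to ωB97X-D/def2-TZVP//B3LYP-D3(BJ)/def2-SVP, in electronic energy in the gas phase, raises the barrier, counted from the separated molecules, by 6.6 kcal/mol. The medium comes next: going from the gas phase to a conductor-like polarizable continuum model of toluene at B3LYP-D3(BJ)/def2-SVP, in electronic energy, moves the barrier, counted from the separated molecules, by 0.6 kcal/mol, which counts as about the same. With the second continuum, going from the gas phase to a conductor-like polarizable continuum model of acetonitrile at B3LYP-D3(BJ)/def2-SVP, in electronic energy, raises the barrier, counted from the separated molecules, by 1.1 kcal/mol.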